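In the reaction `FC(F)(F)/[CH:2]=[CH:9]/[O:8][CH2:5][C:4]#[CH:7]>>FC(F)(F)[C@H:2]([CH:7]=[C:4]=[CH2:5])[CH:9]=[O:8]`, C2-C7 forms and O8-C5 breaks. As drawn, from left to right, this step is a propargyl Claisen-type [3,3]-sigmatropic rearrangement to an allene.

The reactant is an open-chain ether whose oxygen, O8, links two carbon fragments. One fragment is an alkene unit: C9 bears O8 and one hydrogen and is double-bonded to C2, which bears one hydrogen and the trifluoromethyl group. As drawn, the trifluoromethyl group and O8 stand trans across the C2-C9 double bond. The other fragment is a propargyl unit: O8 is bonded to the methylene carbon C5, C5 to the internal alkyne carbon C4, and C4 by a triple bond to C7, which carries the terminal hydrogen. The carbons to be joined, C2 and C7, stand at the two ends of the six-atom chain C2, C9, O8, C5, C4, C7.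

Four further bonds change their order in the same step: C9-O8 rises to a double bond, C2-C9 drops to a single bond, C5-C4 rises to a double bond, and C4-C7 drops from a triple to a double bond. At the saddle point the reacting atoms form a ring of six atoms.

The product is again open-chain. O8 is now the oxygen of an aldehyde group at C9, and C7, C4 and C5 make up an allene with a methylene end at C5. C2 is now a stereocentre, drawn as one enantiomer, bearing the trifluoromethyl group, one hydrogen, the aldehyde carbon C9 and the allene carbon C7.

B3LYP-D3(BJ)/def2-SVP for energies, geometries and harmonic frequencies alike, an ideal gas at 298.15 K and 1 atm; in this class one molecule passes through the saddle point, and barriers count from the reactant at its lowest located minimum. Added here are the changes in zero-point energy and thermal enthalpy and the entropy term, which is minus the temperature times the change in entropy. 28.1 kcal/mol in electronic energy, 27.0 kcal/mol in free energy: a correction of -1.1 kcal/mol. 177 reactions counted for the class: a median correction of -0.6 kcal/mol, four in five between -1.4 kcal/mol and +0.5 kcal/mol; here it lies inside that range. A margin of 1.1 kcal/mol around the electronic barrier less 0.6 kcal/mol took in at least four in five of these reactions: keep it for a further reaction. 28.1 kcal/mol less 0.6 kcal/mol leaves 27.5 kcal/mol; computed: 27.0 kcal/mol; the gap, 0.5 kcal/mol, lies inside the margin.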